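`[c:11]1([CH3:1])[c:2](-[n:3]2[c:6](=[S:4])[nH]n[c:10]2-[c:9]2[cH:5]cccc2)[cH:7]ccc1C`

How high is the barrier for turning the aryl ring about N3-C2 in this molecule? Begin with the drawing: `[c:11]1([CH3:1])[c:2](-[n:3]2[c:6](=[S:4])[nH]n[c:10]2-[c:9]2[cH:5]cccc2)[cH:7]ccc1C`. A benzene ring with methyl groups on C11 and on its ring neighbour joins through C2 to N3 of a triazole ring, and the moving part is the bond N3-C2. On the triazole ring N3 sits between C6 and C10, and on the benzene ring C2 sits between C7 and C11. The step is a biaryl-type turn through the plane. Around N3-C2, C11 bears a methyl group, C7 bears a hydrogen, C10 bears an aryl ring and C6 bears a sulfur substituent. Going through the plane brings C10 past C7 and C6 past C11. Behind the energies and geometries stands the neural network potential OrbMol v2.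

The forecaster first pictured the rings sitting almost perpendicular at the start, for that removed the contacts of the methyl group with sulfur and with the phenyl ring, and weak conjugation across N3-C2 could not compete with that relief. A small tilt away from exact perpendicular seemed likely, given the unequal ortho positions and the nearby phenyl ring. In the flat passage the forecaster judged the worst contact to be the methyl group on C11 pressing against S4, made costlier by the neighbouring methyl group, which stopped the first from bending away. The outward splay of the groups on the triazole ring seemed to help a little. On the other edge, H7 met the phenyl ring on C10, which the forecaster let rotate to offer its ring face, for only a moderate penalty. Angle opening at C2 and N3, out-of-plane bending of methyl and sulfur, and some pyramidal distortion were all foreseen, and comparable ortho-tolyl thione systems were recalled as slow to rotate, which led the forecaster to commit to a substantial barrier.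

Now read the calculated path, starting with the moving bond. The twist about N3-C2 moves from about 70° through 8° at the saddle to about 70°. On the twist at the start the forecaster gave 84°, which is about 14° too wide. At the saddle point the dihedral angle C10-N3-C2-C11 comes to 177°. C10-C9 turns as well on the way. Then look at each edge of the ring as it goes by. On the edge where C10 faces C7, the closest contact at the saddle point is C9···H7 at 2.17 Å. Where C6 passes C11, S4···H1 closes to 2.52 Å in the transition state. The angle N3-C2-C11 moves from 120° through 127° in the transition state to 120°. N3-C2 moves from 1.43 Å in the form it leaves to 1.46 Å in the transition state and to 1.43 Å in the form it reaches. The potential mimics ωB97M-V/def2-TZVPD. Now return to your question. Barriers count from the starting form, in gas-phase electronic energy, where nothing else is named. The answer is a 33.5 kcal/mol barrier in electronic energy, alongside a free energy barrier of 35.0 kcal/mol at 298 K (low modes treated after Grimme). The path was traced from a single starting conformer. The guess for the barrier in electronic energy, 26.0 kcal/mol, turned out 7.5 kcal/mol too low. Last, set the ends of the path side by side. The end minus the start comes to 0.0 kcal/mol in electronic energy, and the two count as level. In free energy at 298 K the end lies at -0.1 kcal/mol against the start. The passage with C10 facing C11 was not computed.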